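`C[N-:8][N+:4]#[C:7]C(F)(F)F.CO[C:2](C)=[CH2:6]`

The bonds of this reaction change within a ring of five atoms: C7, N4 and N8 from one partner, C2 and C6 from the other. The three-atom partner is `C[N-:8][N+:4]#[C:7]C(F)(F)F`. In it C7 carries the trifluoromethyl group and is drawn with a triple bond to N4, which bears a formal positive charge. N8, bonded to N4, carries a methyl group and a formal negative charge. The two-atom partner is `CO[C:2](C)=[CH2:6]`. Its C2 holds a methoxy group and a methyl group, and C6 is an unsubstituted methylene end. The product is `CO[C@:2]1(C)[N:8](C)[N:4]=[C:7](C(F)(F)F)[CH2:6]1`, a five-membered heterocycle with two adjacent nitrogen atoms.

Reading the drawn structures side by side gives the list of changes. C7-C6 forms, joining the carbon that bears the trifluoromethyl group to the methylene end. N8-C2 forms, joining the nitrogen that bears the methyl group to the carbon that bears the methoxy group. C7-N4 drops to a double bond, and C6-C2 drops to a single bond. C2 ends with four different neighbours and becomes a stereocentre.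

The drawings leave several things open. Where on the path does the transition state lie? How high is it? Do the two new bonds close in step, or does one of them run in front of the other? Does the path pass through one stage or through several?

Two conventions are needed for what comes next. On the energies, barriers are counted from the complex of the two partners; unless something else is named they are given in electronic energy, in the gas phase, at B3LYP-D3(BJ)/def2-SVP. On the bonding, charges are IAO charges and bond orders are Wiberg bond orders in the IAO basis.

The place to start is the reactant end of the stretch, with attention on the two distances across which the partners face each other. In the calculation, at 2% of the stretch of the path in which the bonds change the electronic energy at B3LYP-D3(BJ)/def2-SVP in the gas phase is 6.6 kcal/mol above the complex of the two partners, with C7-C6 at 2.58 Å (bond order 0.08), N8-C2 at 2.98 Å (0.03).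

The next thing to locate is the top of the profile. According to the computed path, the transition state lies at 16% of the stretch of the path in which the bonds change. The climb to it comes out as a barrier of 8.4 kcal/mol in electronic energy above the complex of the two partners at B3LYP-D3(BJ)/def2-SVP in the gas phase. A single-point energy on the same geometries yields a barrier of 10.3 kcal/mol in electronic energy above the complex of the two partners at ωB97M-V/def2-TZVP//B3LYP-D3(BJ)/def2-SVP in the gas phase.

Beyond the top, the two new bonds are worth watching separately. One pair of atoms is the two carbons, the other is the nitrogen and the carbon with the methoxy group. The point to inspect lies toward the product end of the stretch, where both the energy and the two bond orders can be read against those at the start. There, at 76% of the stretch of the path in which the bonds change the electronic energy at B3LYP-D3(BJ)/def2-SVP in the gas phase is 25.7 kcal/mol below the complex of the two partners, with C7-C6 at 1.52 Å (bond order 0.97), N8-C2 at 2.05 Å (0.54).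

That leaves the questions of stages and of sequence. As for the stages, the path has a single stage. As for the sequence, along the path N8-C2 lags behind C7-C6.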